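Start with what is on the page. The aldehyde `[O:6]=[CH:9]Cc1cccnc1` is the same in both reactions: its carbonyl carbon C9 carries a pyridylmethyl group, and its oxygen O6 carries nothing further. The four-carbon partner is the one that changes. In the hydrogen member it is butadiene, `C=CC=C`, and in the nitro member it is the nitro compound `C=C/C=C/[N+](=O)[O-]`. Drawn with labels, the hydrogen member runs `[CH2:8]=[CH:5][CH:2]=[CH2:4].c1cncc(C[CH:9]=[O:6])c1>>c1cncc(C[C@@H:9]2[CH2:8][CH:5]=[CH:2][CH2:4][O:6]2)c1`, and the nitro member runs `O=[N+]([O-])/[CH:8]=[CH:5]/[CH:2]=[CH2:4].c1cncc(C[CH:9]=[O:6])c1>>O=[N+]([O-])[C@H:8]1[CH:5]=[CH:2][CH2:4][O:6][C@H:9]1Cc1cccnc1`.

In both, two bonds form, C8-C9 and C4-O6, and a ring of six atoms closes with O6 in it. C9-O6 drops to a single bond, C8-C5 and C2-C4 drop to single bonds, and C5-C2 rises to a double bond. The nitro group sits on C8 itself, an atom that gains a bond. The other end of the diene, C4, is a plain methylene in both members.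

The forecaster reasoned that the nitro group would draw electron density out of the diene. It reasoned that an electron-poor diene meeting an electron-poor carbonyl would be a mismatch. The forecaster judged that the aldehyde oxygen would be too weak a donor to make up for this through the reversed pairing. The forecaster expected some of the conjugation between the nitro group and the diene to be lost as C8 pyramidalized. The forecaster concluded that the hydrogen member would have the lower barrier, and it guessed the size of the gap as well.

Now the barriers. Unless something else is named, barriers are counted from the separated molecules and given in electronic energy, in the gas phase, at ωB97M-V/def2-TZVP//B3LYP-D3(BJ)/def2-SVP. The blind forecast that the hydrogen member would have the lower barrier does not hold: the barrier in electronic energy above the separated molecules at ωB97M-V/def2-TZVP//B3LYP-D3(BJ)/def2-SVP in the gas phase for the hydrogen member, 24.1 kcal/mol, is higher than that for the nitro member, 20.7 kcal/mol. In the calculation, the barrier in electronic energy above the separated molecules at ωB97M-V/def2-TZVP//B3LYP-D3(BJ)/def2-SVP in the gas phase of the nitro member lies 3.4 kcal/mol below that of the hydrogen member. As for the margin, the blind forecast of 2.5 kcal/mol for the gap by which the hydrogen member would lie below the other, both barriers taken in electronic energy above the separated molecules at ωB97M-V/def2-TZVP//B3LYP-D3(BJ)/def2-SVP in the gas phase, came out 5.9 kcal/mol too large. A second pair of barriers sits beside these: the barrier in electronic energy above the separated molecules at B3LYP-D3(BJ)/def2-SVP in the gas phase for the nitro member, 14.1 kcal/mol, is lower than that for the hydrogen member, 18.6 kcal/mol.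

Each transition state has the reacting atoms in a ring of six atoms, on the endo approach. The bond to look at now is the one at the nitro-bearing carbon, C8-C9. C8-C9 at the transition state of the nitro member, 2.10 Å, is longer than that bond at the transition state of the hydrogen member, 2.04 Å. The other new bond closes on the oxygen, at the far end of the diene. C4-O6 at the transition state of the nitro member, 1.95 Å, is shorter than that bond at the transition state of the hydrogen member, 2.03 Å. The bond orders are of Wiberg's kind, in the IAO basis, at B3LYP-D3(BJ)/def2-SVP. On how far the two new bonds have come, the two members are about the same in the share of its change in bond order that C8-C9 has made and the share of its change in bond order that C4-O6 has made, all at the transition state. The transition state is central in both members. The step ends at the closed ring, and the reaction energy in electronic energy between the separate, relaxed molecules of the two sides at ωB97M-V/def2-TZVP//B3LYP-D3(BJ)/def2-SVP in the gas phase for the nitro member, -27.8 kcal/mol, is higher than that for the hydrogen member, -29.0 kcal/mol.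

Which distance at the transition state goes with the barrier here?

In this pair the lower barrier in electronic energy above the separated molecules at ωB97M-V/def2-TZVP//B3LYP-D3(BJ)/def2-SVP in the gas phase goes with the shorter C4-O6 distance at the transition state.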